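The reaction as drawn is `C/[N+:4]([O-:1])=[CH:5]/c1cccs1.C[C:6]#[C:9]C>>C[N:4]1[O:1][C:9](C)=[C:6](C)[C@H:5]1c1cccs1`. On the left, N4 carries a methyl group and a formal positive charge, and O1 carries a formal negative charge. C5 carries one hydrogen and a thiophene ring. C6 and C9 are the two ends of a triple bond, and each of them bears one methyl group.

The step drawn here, read from left to right, is a 1,3-dipolar cycloaddition of a nitrone to an alkyne.

C5-C6 and O1-C9 form, so a ring of five atoms closes through N4, O1, C9, C6 and C5. C5-N4 drops to a single bond, and C6-C9 is drawn as a double bond in the product. How high is the climb from the complex of the two partners to the saddle point? And what becomes of that height when the kind of energy or the level of theory changes?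

One convention comes first: the setting, unless another is named: electronic energy, ωB97M-V/def2-TZVP//B3LYP-D3(BJ)/def2-SVP, the gas phase, with a barrier measured from the complex of the two partners. For this step, the calculation arrives at a barrier that comes to 24.0 kcal/mol above the complex of the two partners, in electronic energy at ωB97M-V/def2-TZVP//B3LYP-D3(BJ)/def2-SVP in the gas phase.

What does vibration do to that height? Zero-point energy is the vibrational energy that a molecule keeps even in its lowest vibrational state. With this term included, the saddle point stands at a barrier that comes to 24.3 kcal/mol above the complex of the two partners, in electronic energy with zero-point energy at ωB97M-V/def2-TZVP//B3LYP-D3(BJ)/def2-SVP in the gas phase. The barrier, counted from the complex of the two partners, moves by 0.3 kcal/mol when electronic energy with zero-point energy takes the place of electronic energy at B3LYP-D3(BJ)/def2-SVP in the gas phase: the two values count as about the same.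

And enthalpy? The calculation has a barrier that comes to 23.0 kcal/mol above the complex of the two partners, in enthalpy at ωB97M-V/def2-TZVP//B3LYP-D3(BJ)/def2-SVP in the gas phase. The barrier, counted from the complex of the two partners, moves by 1.0 kcal/mol when enthalpy takes the place of electronic energy at B3LYP-D3(BJ)/def2-SVP in the gas phase: the two values count as about the same.

Free energy comes next, and the calculation reaches a barrier that comes to 27.7 kcal/mol above the complex of the two partners, in free energy (harmonic, 1 atm) at ωB97M-V/def2-TZVP//B3LYP-D3(BJ)/def2-SVP in the gas phase. The barrier, counted from the complex of the two partners, rises by 3.7 kcal/mol when free energy (harmonic, 1 atm) takes the place of electronic energy at B3LYP-D3(BJ)/def2-SVP in the gas phase.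

What does the treatment of low modes do? It brings a barrier that comes to 26.1 kcal/mol above the complex of the two partners, in free energy (low modes after Grimme, 1 atm) at ωB97M-V/def2-TZVP//B3LYP-D3(BJ)/def2-SVP in the gas phase. The barrier, counted from the complex of the two partners, rises by 2.1 kcal/mol when free energy (low modes after Grimme, 1 atm) takes the place of electronic energy at B3LYP-D3(BJ)/def2-SVP in the gas phase.

And the standard state? Here the computed values are a barrier that comes to 27.7 kcal/mol above the complex of the two partners, in free energy (harmonic, 1 M) at ωB97M-V/def2-TZVP//B3LYP-D3(BJ)/def2-SVP in the gas phase and a barrier that comes to 26.1 kcal/mol above the complex of the two partners, in free energy (low modes after Grimme, 1 M) at ωB97M-V/def2-TZVP//B3LYP-D3(BJ)/def2-SVP in the gas phase.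

What do other levels of theory give for the same geometries? One set of structures, the saddle point and the minima on both sides as optimised at B3LYP-D3(BJ)/def2-SVP, gives a barrier in electronic energy above the complex of the two partners in the gas phase of 22.2 kcal/mol at B3LYP-D3(BJ)/def2-SVP, 20.2 kcal/mol at PBE0-D3(BJ)/def2-SVP, 23.7 kcal/mol at ωB97X-D/def2-SVP, 27.0 kcal/mol at ωB97X-D/def2-TZVP and 24.0 kcal/mol at ωB97M-V/def2-TZVP.

Each of these can also be set against the level of the geometry. For the first comparison, in electronic energy in the gas phase, the change from B3LYP-D3(BJ)/def2-SVP to PBE0-D3(BJ)/def2-SVP//B3LYP-D3(BJ)/def2-SVP lowers the barrier, counted from the complex of the two partners, by 2.0 kcal/mol. In the second, in electronic energy in the gas phase, the change from B3LYP-D3(BJ)/def2-SVP to ωB97X-D/def2-SVP//B3LYP-D3(BJ)/def2-SVP raises the barrier, counted from the complex of the two partners, by 1.5 kcal/mol. In the third, in electronic energy in the gas phase, the change from B3LYP-D3(BJ)/def2-SVP to ωB97X-D/def2-TZVP//B3LYP-D3(BJ)/def2-SVP raises the barrier, counted from the complex of the two partners, by 4.8 kcal/mol.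

Where does the step lead once the ring has closed?

The step has a -38.1 kcal/mol reaction energy between the minima at the two ends of the path, in electronic energy at ωB97M-V/def2-TZVP//B3LYP-D3(BJ)/def2-SVP in the gas phase.

The step shows a -32.5 kcal/mol reaction energy between the minima at the two ends of the path, in electronic energy at B3LYP-D3(BJ)/def2-SVP in the gas phase.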